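`NC(=O)N[CH:9]=[O:5]`

Two bonds carry this step: C9-H9 breaks and O5-H9 forms. In the reactant `NC(=O)N[CH:9]=[O:5]` the formyl carbon C9 holds H9 and is drawn with a double bond to O5. In the product `NC(=O)[NH+]=[C-:9][OH:5]` the former H9 stands on O5, C9 is drawn with a negative formal charge, and the neighbouring nitrogen is drawn with a positive one. The whole change is `NC(=O)N[CH:9]=[O:5]>>NC(=O)[NH+]=[C-:9][OH:5]`.

What path is open to H9? C9 and O5 are bonded to each other, so the hydrogen moves between two adjacent atoms. At the saddle point the reacting atoms C9, H9 and O5 form a ring of three atoms. The carbamoyl end of the molecule is drawn the same on both sides of the arrow.

Where do the geometries come from? The saddle point and the minima on both sides of it were optimised at B3LYP-D3(BJ)/def2-SVP in the gas phase. The other levels are single points on those structures. To fix the convention for the energies: what follows is electronic energy at B3LYP-D3(BJ)/def2-SVP in the gas phase wherever nothing else is named, with each barrier counted from the minimum at the reactant end of the path.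

How far does the barrier move when the dispersion term is taken away, and how far when both the density functional and the basis set are exchanged?

On the dispersion term the calculation gives a clear statement: at B3LYP-D3(BJ)/def2-SVP, in electronic energy, the D3(BJ) dispersion term moves the barrier, counted from the minimum at the reactant end of the path, by 0.4 kcal/mol, which counts as about the same.

Next comes the change of level. Here the calculation gives that going from B3LYP-D3(BJ)/def2-SVP to M06-2X/def2-TZVP//B3LYP-D3(BJ)/def2-SVP, in electronic energy in the gas phase, moves the barrier, counted from the minimum at the reactant end of the path, by 0.8 kcal/mol, which counts as about the same.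

How high, then, is the climb for moving H9 across the ring of three atoms at each of these levels? According to the calculation, the barrier in electronic energy above the minimum at the reactant end of the path in the gas phase, always with the saddle point and the minima on both sides as optimised at B3LYP-D3(BJ)/def2-SVP, comes to 81.6 kcal/mol at B3LYP-D3(BJ)/def2-SVP, 81.2 kcal/mol at B3LYP/def2-SVP and 80.8 kcal/mol at M06-2X/def2-TZVP.

What does the step cost between its two end points? At the level of the geometries the calculation gives a reaction energy in electronic energy between the minima at the two ends of the path at B3LYP-D3(BJ)/def2-SVP in the gas phase that comes to 45.8 kcal/mol. With the dispersion term left out it gives a reaction energy in electronic energy between the minima at the two ends of the path at B3LYP/def2-SVP//B3LYP-D3(BJ)/def2-SVP in the gas phase that comes to 45.5 kcal/mol. The third level yields a reaction energy in electronic energy between the minima at the two ends of the path at M06-2X/def2-TZVP//B3LYP-D3(BJ)/def2-SVP in the gas phase that comes to 42.5 kcal/mol.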